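Notes to self, for the next read-through. Start at the reactant end of the path, with every bond still as drawn on the left: `CC(C)/[CH:6]=[S+:5]/[O-:9].COC(OC)[C:4]#[CH:3]>>COC(OC)[C:4]1=[CH:3][C@H:6](C(C)C)[S:5][O:9]1`. The left side holds two molecules: a sulfine, with C6 doubly bonded to S5 and S5 singly bonded to O9, and a terminal alkyne, with C3 triply bonded to C4. The right side holds one molecule, a ring of C4, C3, C6, S5 and O9 that carries the substituents of both partners. As drawn, from left to right, this step is a 1,3-dipolar cycloaddition of a sulfine (a thiocarbonyl oxide) to an alkyne.

Now the atoms one at a time, as drawn. In the sulfine, S5 carries a formal plus charge and O9 a formal minus charge. C6 bears one hydrogen and an isopropyl group, so the branching carbon of that group stands directly on a reacting atom. S5 has C6 and O9 as its two neighbours, and O9 has S5 as its one neighbour. In the alkyne, C3 is the terminal carbon and bears one hydrogen. C4 is the inner carbon and bears a dimethoxymethyl group: one carbon with one hydrogen and two methoxy groups on it.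

Which bonds change? Two bonds form, C6-C3 and O9-C4, and none breaks as drawn. So the two ends of the sulfine unit, C6 and O9, join the two alkyne carbons: C6 goes to the terminal carbon C3, and O9 goes to C4, the carbon with the dimethoxymethyl group. C6-S5 drops to a single bond. C3-C4 is drawn triple on the left and double on the right. S5-O9 is drawn single on both sides, and the formal charges on S5 and O9 stand on the left side alone.

In the product, C4 is bonded to O9, to C3 and to the dimethoxymethyl carbon. C3 keeps its hydrogen and has C6 as a new neighbour. C6 keeps its hydrogen and its isopropyl group, is bonded to C3 and S5, and is drawn as a stereocentre. At the saddle point the reacting atoms C3, C4, C6, S5 and O9 form a ring of five atoms.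

Counted from the complex of the two partners, the energies are electronic, at B3LYP-D3(BJ)/def2-SVP in the gas phase; how far a bond has come is measured by the share made of its change in Wiberg bond order from end to end of the path. This step's barrier is 18.7 kcal/mol and its reaction energy -62.0 kcal/mol. The saddle point has C6-C3 at 2.19 Å (bond order 0.35) and O9-C4 at 2.23 Å (bond order 0.26). 29%: so far, on the mean, the two forming bonds have come at the saddle point; over 405 steps of the class, computed alike, the median is 30%, and the middle eight tenths run from 28% to 31%: this step lies at the lower edge of that span, within a point of its end. Cut in two at their median reaction energy, -57.5 kcal/mol, these steps stand so: the more downhill half has its saddle points at a median of 29%, the other half at 30%: within a point of each other: in this class the two halves do not part; this step is of the more downhill half. Three classes, computed alike and ordered by their median reaction energies, each with that median and, behind it, the median of how far the bonds have come at its saddle points: this step's class, 405 steps: -57.5 kcal/mol, 30%; a ring closure of an alpha-diazoimine to a 1,2,3-triazole, 54 steps: -22.4 kcal/mol, 20%; a loss of carbon monoxide from a furan-2,3-dione to an alpha-oxoketene, 158 steps: +18.8 kcal/mol, 69%. In this step's class the bonds have come within 2 points of the class's median in eight of ten or more of the steps: so much to allow for on a next step of the class. Oxidised sulfur needs a larger basis than def2-SVP. With the geometries unchanged, a better level, ωB97M-V/def2-TZVP, gives this step a barrier of 25.4 kcal/mol and a reaction energy of -52.0 kcal/mol. At ωB97M-V/def2-TZVP the median reaction energy for this step's class would be about -50 kcal/mol in place of -57.5 kcal/mol.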